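One bond is made and one is broken in `Clc1cccc(-c2ccc[c:1]([N+:6]#[C-:4])c2)c1>>Clc1cccc(-c2ccc[c:1]([C:4]#[N:6])c2)c1`: C1-C4 forms and C1-N6 breaks.

What holds C1 at the start? In the reactant `[C-:4]#[N+:6][c:1]1cccc(-c2cccc(Cl)c2)c1`, C1 is a carbon of a benzene ring and carries the isocyano group through its nitrogen, N6. N6 is joined to C4 by a triple bond, and C4 is the terminal atom of the group, with N6 as its one neighbour. As drawn, N6 bears a formal plus charge and C4 a formal minus charge.

What holds C1 at the end? In the product `[N:6]#[C:4][c:1]1cccc(-c2cccc(Cl)c2)c1`, C1 carries the cyano group through its carbon, C4, and N6 is now the terminal atom. The triple bond between these two atoms is drawn on both sides of the arrow, and the product bears no formal charges. The two atoms stay bonded to each other, so the group changes the end by which it is attached to the ring.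

How many molecules take part? One stands on each side of the arrow, and both hold the same atoms, so the step is an isomerisation of a single molecule, with no partner.

What does the rest of the molecule look like? Two six-membered rings are joined by a single carbon-carbon bond. On the first ring, C1 stands meta to that link. On the second ring, a chlorine atom stands meta to the same link. This second ring and its chlorine keep all their bonds from one side of the arrow to the other.

No structure was relaxed in a solvent: each number there rests on single points at the gas-phase geometries and is set against the gas phase; energies are electronic, at B3LYP-D3(BJ)/def2-SVP, the barrier counted from the minimum at the reactant end of the path; 0.5 kcal/mol or less counts as about the same.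

For the passage from the isocyano structure to the cyano structure, the calculation finds a barrier of 42.2 kcal/mol in the gas phase.

Acetonitrile raises the barrier by 0.3 kcal/mol in the conductor-like model and lowers it by 0.5 kcal/mol in SMD: both count as about the same as in the gas phase.

Toluene raises the barrier by 0.2 kcal/mol in the conductor-like model and lowers it by 0.3 kcal/mol in SMD: both count as about the same as in the gas phase.

Acetonitrile and toluene leave the barrier about where the other does, 0.1 kcal/mol apart, both in the conductor-like model.

By charge is meant the IAO charge.

The labelled atoms are C1, a carbon of the ring that bears the isocyano group, and C4 and N6, the carbon and the nitrogen of that group; C1-C4 forms and C1-N6 breaks.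

Signs aside, the labelled atoms bear about as much charge at the transition state as at the reactant end of the path.

Of every 100 steps computed alike whose labelled atoms bear about as much charge, signs aside, at the transition state, acetonitrile in the conductor-like model lowers the barrier in 51, leaves it about the same in 33 and raises it in 16: this step is one of the 33 with about the same barrier; in SMD acetonitrile leaves this step's barrier about the same.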